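`CC[N+:2](=[CH2:7])[O-:9].CO/[CH:5]=[CH:3]/C#N`

Two things stay the same in both reactions. The alkene is the same, `CO/[CH:5]=[CH:3]/C#N`, with a methoxy group on C5 and a cyano group on C3. The core of the dipole is the same too: C7 is a methylene end double-bonded to N2, and N2 also carries O9, which has the negative formal charge. I write out the ethyl case whole: `CC[N+:2](=[CH2:7])[O-:9].CO/[CH:5]=[CH:3]/C#N>>CC[N:2]1[CH2:7][C@@H:5](OC)[C@H:3](C#N)[O:9]1`. C7-C5 forms. O9-C3 forms. The atoms N2, C7, C5, C3 and O9 close into a ring of five atoms. C7-N2 drops to a single bond, and so does C5-C3. The second reaction forms the same two bonds.

Now the one change. The ethyl group on N2 is replaced by a (methoxycarbonyl)methyl group, and the dipole becomes `[CH2:7]=[N+:2]([O-:9])CC(=O)OC`. The new group is a methylene carrying an ester. Where does it sit? On N2. N2 takes no new bond. C7 and O9 are its neighbours, and each of those two does take one. So the change stands one bond away from both reacting ends.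

That leaves me three questions. What does the change do to the barrier? What do the two new bonds look like at each transition state? Where does each reaction end?

I need an energy now. Here the level is ωB97M-V/def2-TZVP//B3LYP-D3(BJ)/def2-SVP in the gas phase, energies are told in electronic energy and a barrier is measured from the separated molecules, save where something else is named. The members are compared by their endo transition states, and the exo ones are left out. On the barrier, from the ethyl member to the (methoxycarbonyl)methyl member the barrier in electronic energy above the separated molecules at ωB97M-V/def2-TZVP//B3LYP-D3(BJ)/def2-SVP in the gas phase goes down by 4.2 kcal/mol, from 19.2 kcal/mol to 15.0 kcal/mol.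

I hold on to those two values and turn to the bonds. By bond order is meant the Wiberg bond order in the IAO basis, by charge the IAO charge, at B3LYP-D3(BJ)/def2-SVP. C7 and O9 both touch N2. I take the carbon-carbon bond C7-C5, then O9-C3. Which of the two has come further in the ethyl member? At the transition state of the ethyl member, O9-C3 is less advanced than C7-C5. And in the (methoxycarbonyl)methyl member? C7-C5 is further along than O9-C3 at the transition state of the (methoxycarbonyl)methyl member.

Now I set the two members side by side, bond by bond and atom by atom. The two members are about the same in the share of its change in bond order that C7-C5 has made, the share of its change in bond order that O9-C3 has made, the charge on C7, the charge on O9, the charge on C5 and the charge on C3, all at the transition state. Where on the path does the saddle point stand? The transition state is central in both members.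

Then the end of the step. Each reaction ends in a ring that keeps its own group on N2: `CCN1C[C@@H](OC)[C@H](C#N)O1` for the ethyl member and `COC(=O)CN1C[C@H](OC)[C@@H](C#N)O1` for the other. I compare the two ends by energy. The reaction energy in electronic energy between the separate, relaxed molecules of the two sides at ωB97M-V/def2-TZVP//B3LYP-D3(BJ)/def2-SVP in the gas phase for the ethyl member, -25.3 kcal/mol, is higher than that for the (methoxycarbonyl)methyl member, -26.8 kcal/mol.

One more look at the two barriers, and I stop. The barrier in electronic energy above the separated molecules at B3LYP-D3(BJ)/def2-SVP in the gas phase for the (methoxycarbonyl)methyl member, 7.6 kcal/mol, is lower than that for the ethyl member, 13.6 kcal/mol.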